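How far along its path does the saddle point of this step lie, and where does that place it among the steps of its class?

At the reactant end of the path, before any bond has started to change, the two partners are still intact molecules: the ketene `O=[C:2]=[CH:7]Cl` and the aldehyde `C[CH:6]=[O:5]`. The reaction as drawn is `O=[C:2]=[CH:7]Cl.C[CH:6]=[O:5]>>C[C@@H:6]1[C@H:7](Cl)[C:2](=O)[O:5]1`. The step drawn here, read from left to right, is a [2+2] cycloaddition of a ketene with a carbonyl compound to a beta-lactone.

In the ketene, C2 is the central carbon of the cumulated chain. It carries a double bond to an unlabelled oxygen and a double bond to C7, and it holds no hydrogen. C7 bears one chlorine and one hydrogen. In the aldehyde, C6 bears one methyl group and one hydrogen and is double-bonded to O5, and O5 carries no other group. The chlorine stands on one of the two carbons that become joined and the methyl group stands on the other, so each of these carbons carries one group beside its hydrogen.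

Two bonds form in this step. C7-C6 joins the carbon bearing chlorine to the carbon bearing the methyl group, and C2-O5 joins the central ketene carbon to the aldehyde oxygen. Two other bonds change their order: C7-C2 drops to a single bond, and C6-O5 drops to a single bond. No bond breaks as drawn. The double bond from C2 to the unlabelled oxygen stands in the product as a carbonyl group.

The product `C[C@H:6]1[O:5][C:2](=O)[C@H:7]1Cl` is a beta-lactone, drawn with a four-membered ring of three carbons and one oxygen. Going round it, C2 is joined to C7, C7 to C6, C6 to O5, and O5 to C2, so the ring closes. C7 has four neighbours in the product: chlorine, hydrogen, C2 and C6. C6 also has four: the methyl carbon, hydrogen, O5 and C7. C2 has three, namely the carbonyl oxygen, O5 and C7, and O5 has two, C2 and C6. The chlorine therefore stands next to the carbonyl carbon C2, and the methyl group stands next to the ring oxygen O5. C6 and C7 are both drawn with a defined configuration.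

How far a bond has come means the share that it has made of its change in Wiberg bond order between the path's two ends; energies are electronic, at B3LYP-D3(BJ)/def2-SVP, in the gas phase, counted from the complex of the two partners. This step's barrier is 21.2 kcal/mol and its reaction energy -30.8 kcal/mol. The saddle point has C7-C6 at 2.35 Å (bond order 0.26) and C2-O5 at 1.78 Å (bond order 0.43). There the two forming bonds have come 33% of their way on the mean; in its class, 342 steps computed alike, the median is 34% and eight of ten lie between 29% and 41%: this step lies inside that span. Of these steps the half with a reaction energy of -30.7 kcal/mol or under has its saddle points at a median of 32%, the other half at 36%: 4 points apart, the more downhill half the less far along, but step by step the tie is weak (a correlation of +0.33 between reaction energy and progress; under +0.50): in this class the two halves do not part clearly; this step is of the more downhill half. Beside two other classes computed alike, from the most downhill on, each with its median reaction energy and the median of how far the bonds have come at its saddle points: a 1,3-dipolar cycloaddition of a nitrile imine to an alkene, 273 steps: -56.0 kcal/mol, 23%; this step's class, 342 steps: -30.7 kcal/mol, 34%; a loss of dihydrogen from a cyclohexa-1,4-diene to an arene, 45 steps: -3.4 kcal/mol, 47%. Within 7 points of the median of this step's class: there lie eight of ten or more of its steps, and so much a next step of the class has to allow for.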